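Which bonds have to be made and broken in `CC(=O)[N-:8][N+:3](C)=[CH2:6].CCC[CH:4]=[CH2:9]>>CCC[C@H:4]1[CH2:6][N:3](C)[N:8](C(C)=O)[CH2:9]1`?

As drawn, from left to right, this step is a 1,3-dipolar cycloaddition of an azomethine imine to an alkene.

C6-C4 forms and N8-C9 forms, two new bonds between the two molecules. C6-N3 drops to a single bond, and C4-C9 drops to a single bond.

What does the azomethine imine `[CH2:6]=[N+:3](C)[N-:8]C(C)=O` bring to these bonds? Its reacting atoms make a chain of C6, N3 and N8. C6 is a methylene carbon, doubly bonded to N3. N3 carries a methyl group and the formal positive charge. N8 carries an acetyl group and the formal negative charge.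

What does the alkene `[CH2:9]=[CH:4]CCC` bring? Its double bond joins C4 and C9. C4 carries a propyl group and one hydrogen, and C9 is a methylene end.

What stands at the end of the step? The product `CCC[C@H:4]1[CH2:6][N:3](C)[N:8](C(C)=O)[CH2:9]1` is a five-membered ring, running C4, C6, N3, N8, C9, and it carries no formal charge. C4 is a stereocentre as drawn.

Every barrier here is an electronic energy at B3LYP-D3(BJ)/def2-SVP; every structure stays as optimised in the gas phase; a solvent model changes the energy alone; each barrier stands above the separated molecules. This step's barrier stands at 7.3 kcal/mol in the gas phase and at 8.3 kcal/mol in a conductor-like polarizable continuum model of toluene, a shift of +1.0 kcal/mol with the change of medium. Looking at all 222 counted steps of this class, the shifts centre on a median of +1.6 kcal/mol, with eight of ten inside +0.8 kcal/mol to +2.6 kcal/mol; this step, itself counted, lies within that span. Where a further step of this class comes in, to get the barrier in the conductor-like model of toluene, add 1.6 kcal/mol to the one in the gas phase, plus or minus 1.0 kcal/mol (so far does the span reach from its median); no error of a continuum model is in that margin, only the spread of the shift; the margin of this class is larger than half of its median shift (1.0 kcal/mol against 1.6 kcal/mol): in eight of ten counted steps the barrier shifts the same way, by +0.8 kcal/mol at one end and +2.6 kcal/mol at the other. With this step's own numbers the rule reads 7.3 kcal/mol plus 1.6 kcal/mol, or 8.9 kcal/mol; in the conductor-like model of toluene the calculation finds 8.3 kcal/mol, a distance of 0.6 kcal/mol, inside the margin; without the 1.6 kcal/mol of the rule the gap is 1.0 kcal/mol.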